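What the forecaster could see were the structures, the bonds that change, the level and the medium; every number of the calculation stayed out of its sight. The reaction as drawn is `C[N:8]=[C:2]=O.C#[C:9][C:3](C)=O>>C#[C:9][C:2](=O)[N:8](C)[C:3](C)=O`. Partner A is `C#[C:9][C:3](C)=O`, which bears C3 and C9, and partner B is `C[N:8]=[C:2]=O`, which bears C2 and N8. Read off the labels, C2-C9 and N8-C3 are the bonds that form, C3-C9 is the bond that breaks, and N8-C2 drops to a single bond. The alkynyl carbon C9 thus ends on C2 and the acetyl carbon C3 ends on N8, so the product carries both carbonyl groups on the methylated N8. The reacting atoms C2, N8, C3 and C9 form a ring of four atoms at the transition state.

From these structures the forecaster reasoned that C2 would be strongly electrophilic and N8 the nucleophilic end. It judged that C3 would be electrophilic through its carbonyl oxygen and that C9 would be a reasonable carbanion-like leaving group, with the triple bond stabilising the negative charge. The forecaster reasoned that N8 would add to C3 and push electron density onto the alkynyl fragment, and that this fragment would then collapse onto C2. The forecaster expected N8-C3 to be the more developed new bond at the transition state and expected C2-C9 to trail it. It also expected C3-C9 to be partly stretched. With both new bonds under way and the product still distant, the forecaster concluded that the transition state would lie in the central region. On the height of the barrier, the forecaster argued that a four-centre step would overlap poorly and would have to cut a strong carbon-carbon sigma bond with no help from solvent or catalyst. It expected the good electrophile and the leaving group to keep the barrier from climbing further.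

In the calculation, the path runs in one stage. The level is M06-2X/def2-TZVP//B3LYP-D3(BJ)/def2-SVP in the gas phase and the energies are given in electronic energy, unless something else is named; a barrier is counted from the separated molecules. As computed, on the geometries optimised at B3LYP-D3(BJ)/def2-SVP, the saddle point's and those of the minima on both sides, the barrier in electronic energy above the separated molecules in the gas phase comes to 43.6 kcal/mol at B3LYP-D3(BJ)/def2-SVP, 48.0 kcal/mol at ωB97M-V/def2-TZVP and 49.4 kcal/mol at M06-2X/def2-TZVP. The blind forecast of 38.0 kcal/mol for the barrier in electronic energy above the separated molecules at M06-2X/def2-TZVP//B3LYP-D3(BJ)/def2-SVP in the gas phase lies 11.4 kcal/mol under the calculated value. On the frontier orbitals of the two partners, the gap from the HOMO of partner A to the LUMO of partner B at B3LYP-D3(BJ)/def2-SVP, 8.1 eV, is larger than the gap from the HOMO of partner B to the LUMO of partner A at B3LYP-D3(BJ)/def2-SVP, 5.9 eV.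

Turning to the geometry, the saddle point has C2-C9 measuring 1.99 Å at the transition state. The forecast of 2.05 Å for C2-C9 is 0.06 Å longer than the calculated value and counts as a hit. The optimised structure has N8-C3 measuring 1.73 Å. The forecast of 1.85 Å for N8-C3 is 0.12 Å longer than the calculated value and counts as a hit. For scale, the reference values are C2-C9 measuring 1.46 Å at the product end of the path and N8-C3 measuring 1.42 Å. The bond that breaks shows C3-C9 measuring 1.46 Å at the reactant end of the path and C3-C9 measuring 1.67 Å at the transition state.

Lengths alone leave open how far each bond has come, and bond orders speak to that. The charges are IAO charges and the bond orders are of Wiberg's kind, in the IAO basis, at B3LYP-D3(BJ)/def2-SVP. The saddle point carries a C2-C9 bond order of 0.33 at the transition state, an N8-C3 bond order of 0.54 and a C3-C9 bond order of 0.70. The fourth changing bond shows an N8-C2 bond order of 1.52. On the scale of bond order, C2-C9 stands at 32% of its change in bond order, and C3-C9 stands at 33% of its change in bond order. C3-C9 and C2-C9 are about equally far along at the transition state, and along the path C2-C9 and C3-C9 change together. For the remaining new bond, N8-C3 stands at 50% of its change in bond order at the transition state. The three forming and breaking bonds have made 38% of their change in bond order on average. On the position of the saddle point along the path, the blind forecast that the transition state would be central does not hold: the transition state is early.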